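`N#Cc1cccc([N:4]2[CH2:2][C:3]2(C#N)C#N)c1>>N#Cc1cccc([N+:4](=[CH2:2])[C-:3](C#N)C#N)c1`

`COc1ccc([N:4]2[CH2:2][C:3]2(C#N)C#N)cc1>>COc1ccc([N+:4](=[CH2:2])[C-:3](C#N)C#N)cc1`

Each of the two reactions drawn here, read from left to right, is a ring opening of an aziridine to an azomethine ylide.

The 3-cyanophenyl member and the 4-methoxyphenyl member share one reacting core: a three-membered ring of N4, C2 and C3. C2 is a methylene carbon with two hydrogens. C3 carries two cyano groups and no hydrogen. N4, the ring nitrogen, is bonded to one carbon of a substituted phenyl ring, and this link stays in place through the reaction. In both members C3-C2 breaks, and no new bond forms between atoms that were separate. N4-C2 rises to a double bond, while N4 and C3 remain joined by a single bond. The one group that differs stands on the phenyl ring attached to N4. The 3-cyanophenyl member has a cyano group meta to the ring carbon bonded to N4, and the 4-methoxyphenyl member has a methoxy group para to that carbon. Neither group stands on N4, C2 or C3, and the phenyl ring lies between each group and N4. Each product is an isomer of its reactant, with C2, N4 and C3 now in an open chain. N4 bears a formal positive charge and keeps its phenyl ring. C3 bears a formal negative charge and keeps its two cyano groups. C2 is a terminal methylene carbon, double-bonded to N4.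

All barriers here come from one level, B3LYP-D3(BJ)/def2-SVP, in the gas phase; a barrier means, for both members, the height above the reactant at its lowest located minimum; at 1.0 kcal/mol or less a gap counts as too close to call; both kinds of energy are asked on one set of geometries, optimised at B3LYP-D3(BJ)/def2-SVP, with the harmonic frequencies from there; 298.15 K and 1 atm, ideal gas, are the conditions of the free energies.

The 3-cyanophenyl member's barrier stands at 25.2 kcal/mol and the 4-methoxyphenyl member's at 23.8 kcal/mol in electronic energy: the two lie 1.4 kcal/mol apart, and the 4-methoxyphenyl member has the lower barrier.

The 3-cyanophenyl member comes to a barrier of 23.5 kcal/mol in free energy, the 4-methoxyphenyl member to one of 22.3 kcal/mol: the two lie 1.2 kcal/mol apart, and the 4-methoxyphenyl member has the lower barrier.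

The barriers move by -1.7 kcal/mol for the 3-cyanophenyl member and by -1.5 kcal/mol for the 4-methoxyphenyl member between electronic energy and free energy; with its sign, as the 4-methoxyphenyl member's barrier less the 3-cyanophenyl member's, the gap reads -1.4 kcal/mol and then -1.2 kcal/mol: a move of 0.2 kcal/mol.

With 90 pairs of 50 reactions of this class counted, 1.6 kcal/mol is the median size of a barrier's move and 0.1 kcal/mol that of a gap's; eight of ten gaps move by 0.2 kcal/mol or less; among the 16 pairs with a called gap in electronic energy the order is the same in free energy for 14, the other way round for none and too close to call for 2; this pair is among those counted.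

Should a further pair of this class come up, the gap in electronic energy stands for the gap in free energy, give or take 0.2 kcal/mol in eight cases of ten; a barrier by itself moves by 1.6 kcal/mol in the median, at least twice as far as a gap (0.1 kcal/mol); the 0.2 kcal/mol comes from the spread of the gaps' moves and holds nothing of the error of the harmonic treatment.

The gap of this pair moves by 0.2 kcal/mol, which lies within the 0.2 kcal/mol of eight in ten; the pair's order holds: the 4-methoxyphenyl member has the lower barrier in electronic energy and in free energy.

How often such an estimate holds was counted on some computed cases of the class; for further cases it may hold less often.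

Outside that comparison, on the same geometries, the more reliable ωB97M-V/def2-TZVP gives electronic barriers of 33.4 kcal/mol for the 3-cyanophenyl member and 31.7 kcal/mol for the 4-methoxyphenyl member.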